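One bond has to be made and one broken in `C[SiH:6](C)[CH2:3][C:5](c1ccccn1)=[O:4]>>C[SiH:6](C)[O:4][C:5](c1ccccn1)=[CH2:3]`: Si6-O4 forms and Si6-C3 breaks. The step drawn here, read from left to right, is a 1,3-shift of a silyl group from carbon to oxygen.

Take the drawing from the left. Si6 carries two methyl groups and a hydrogen, and it is bonded to the methylene carbon C3. C3 is joined to the carbonyl carbon C5, and C5 carries O4 and a pyridine ring, attached through the ring carbon next to the nitrogen. The silicon has to leave C3 and end up on O4, at the far end of the chain. The pyridine ring, the two methyl groups and the hydrogen on silicon stay as drawn. On the right, C3-C5 rises to a double bond and C5-O4 drops to a single bond, so the ketone has become a silyl enol ether.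

How high is the pass between these two structures? And is that height one figure, or does it depend on the kind of energy a chemist chooses to quote? Anyone planning a reaction tends to ask for the barrier as one number, yet a single saddle point can be quoted in several ways, each of them correct.

The first figure needs its terms laid down: barriers are counted from the reactant at its lowest located minimum; unless something else is named they are given in electronic energy, in the gas phase, at ωB97M-V/def2-TZVP//B3LYP-D3(BJ)/def2-SVP. The calculation places the saddle point at a barrier of 32.6 kcal/mol in electronic energy above the reactant at its lowest located minimum at ωB97M-V/def2-TZVP//B3LYP-D3(BJ)/def2-SVP in the gas phase.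

Zero-point energy is the vibrational energy that a molecule holds even in its lowest state. Once it is counted, the step shows a barrier of 31.4 kcal/mol in electronic energy with zero-point energy above the reactant at its lowest located minimum at ωB97M-V/def2-TZVP//B3LYP-D3(BJ)/def2-SVP in the gas phase.

What does enthalpy make of the same saddle point? The step carries a barrier of 31.1 kcal/mol in enthalpy above the reactant at its lowest located minimum at ωB97M-V/def2-TZVP//B3LYP-D3(BJ)/def2-SVP in the gas phase.

And the figure most synthetic chemists reach for, free energy? Here the computed value is a barrier of 32.2 kcal/mol in free energy (harmonic, 1 atm) above the reactant at its lowest located minimum at ωB97M-V/def2-TZVP//B3LYP-D3(BJ)/def2-SVP in the gas phase.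

How does that stand once the low vibrational modes get their own treatment? The step then shows a barrier of 31.9 kcal/mol in free energy (low modes after Grimme, 1 atm) above the reactant at its lowest located minimum at ωB97M-V/def2-TZVP//B3LYP-D3(BJ)/def2-SVP in the gas phase.

The standard state is the last choice to make. With harmonic modes, the answer is a barrier of 32.2 kcal/mol in free energy (harmonic, 1 M) above the reactant at its lowest located minimum at ωB97M-V/def2-TZVP//B3LYP-D3(BJ)/def2-SVP in the gas phase. With the Grimme treatment, it is a barrier of 31.9 kcal/mol in free energy (low modes after Grimme, 1 M) above the reactant at its lowest located minimum at ωB97M-V/def2-TZVP//B3LYP-D3(BJ)/def2-SVP in the gas phase.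

Where does the step lead? The path has a reaction energy of -6.7 kcal/mol in electronic energy between the minima at the two ends of the path at B3LYP-D3(BJ)/def2-SVP in the gas phase. The step has a reaction energy of -8.5 kcal/mol in electronic energy between the minima at the two ends of the path at ωB97M-V/def2-TZVP//B3LYP-D3(BJ)/def2-SVP in the gas phase.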